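`CC(C)(C)S[C:8]([O:7][CH2:4][CH:1]=[CH2:3])=[S:5]`

C8 carries three heteroatoms as drawn: O7, S5 and a sulfur that bears a tert-butyl group. S5 is double-bonded to C8. O7 carries an allyl chain through its methylene carbon C4, with C1 as the inner carbon and C3 as the terminal methylene of the carbon-carbon double bond. The reaction reads `CC(C)(C)S[C:8]([O:7][CH2:4][CH:1]=[CH2:3])=[S:5]>>CC(C)(C)S[C:8](=[O:7])[S:5][CH2:3][CH:1]=[CH2:4]`.

The step drawn here, read from left to right, is a [3,3] rearrangement of an O-allylic thiono compound to the S-allylic thiolo compound, drawn as one step.

Comparing the two sides, S5-C3 forms and O7-C4 breaks, C8-O7 rises to a double bond, S5-C8 drops to a single bond, C4-C1 rises to a double bond and C1-C3 drops to a single bond. At the saddle point the reacting atoms form a ring of six atoms, in a chair shape. The saddle point and the minima on both sides were optimised at B3LYP-D3(BJ)/def2-SVP in gas phase, and each other level here is a single point on those geometries. How high is the barrier at each level? What is the reaction energy at each level? How far does each level stand from the geometry's own level?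

For the energies, unless something else is named, an energy here is an electronic energy at B3LYP-D3(BJ)/def2-SVP in the gas phase and a barrier is counted from the reactant at its lowest located minimum. The geometry's own level comes first, and the calculation arrives at a barrier that comes to 25.5 kcal/mol above the reactant at its lowest located minimum, in electronic energy at B3LYP-D3(BJ)/def2-SVP in the gas phase. A change of basis set alone leads to a barrier that comes to 24.2 kcal/mol above the reactant at its lowest located minimum, in electronic energy at B3LYP-D3(BJ)/def2-TZVP//B3LYP-D3(BJ)/def2-SVP in the gas phase. A change of functional on the basis set of the geometry yields a barrier that comes to 28.4 kcal/mol above the reactant at its lowest located minimum, in electronic energy at PBE0-D3(BJ)/def2-SVP//B3LYP-D3(BJ)/def2-SVP in the gas phase. A second functional on that basis set yields a barrier that comes to 31.6 kcal/mol above the reactant at its lowest located minimum, in electronic energy at ωB97X-D/def2-SVP//B3LYP-D3(BJ)/def2-SVP in the gas phase. Pairing this second functional with a different basis set gives a barrier that comes to 29.3 kcal/mol above the reactant at its lowest located minimum, in electronic energy at ωB97X-D/6-311+G(d,p)//B3LYP-D3(BJ)/def2-SVP in the gas phase. A further pairing of functional and basis set gives a barrier that comes to 30.3 kcal/mol above the reactant at its lowest located minimum, in electronic energy at M06-2X/def2-TZVP//B3LYP-D3(BJ)/def2-SVP in the gas phase.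

Now the reaction energies, taken through the levels in the same sequence. The step from the thiono compound to the thiolo compound carries a -14.9 kcal/mol reaction energy between the reactant and the product, each at its lowest located minimum, in electronic energy at B3LYP-D3(BJ)/def2-SVP in the gas phase. The change of basis set gives a -16.7 kcal/mol reaction energy between the reactant and the product, each at its lowest located minimum, in electronic energy at B3LYP-D3(BJ)/def2-TZVP//B3LYP-D3(BJ)/def2-SVP in the gas phase. Next in the sequence stand a -15.1 kcal/mol reaction energy between the reactant and the product, each at its lowest located minimum, in electronic energy at PBE0-D3(BJ)/def2-SVP//B3LYP-D3(BJ)/def2-SVP in the gas phase and a -14.4 kcal/mol reaction energy between the reactant and the product, each at its lowest located minimum, in electronic energy at ωB97X-D/def2-SVP//B3LYP-D3(BJ)/def2-SVP in the gas phase. The sequence closes with a -16.0 kcal/mol reaction energy between the reactant and the product, each at its lowest located minimum, in electronic energy at ωB97X-D/6-311+G(d,p)//B3LYP-D3(BJ)/def2-SVP in the gas phase and a -14.9 kcal/mol reaction energy between the reactant and the product, each at its lowest located minimum, in electronic energy at M06-2X/def2-TZVP//B3LYP-D3(BJ)/def2-SVP in the gas phase.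

What remains is the shift of each barrier against the geometry's own level. For the change of basis set, with B3LYP-D3(BJ)/def2-SVP as the reference, B3LYP-D3(BJ)/def2-TZVP//B3LYP-D3(BJ)/def2-SVP gives a barrier, counted from the reactant at its lowest located minimum, that is 1.3 kcal/mol lower, in electronic energy in the gas phase. For the first change of functional, with B3LYP-D3(BJ)/def2-SVP as the reference, PBE0-D3(BJ)/def2-SVP//B3LYP-D3(BJ)/def2-SVP gives a barrier, counted from the reactant at its lowest located minimum, that is 2.9 kcal/mol higher, in electronic energy in the gas phase. For the second, with B3LYP-D3(BJ)/def2-SVP as the reference, ωB97X-D/def2-SVP//B3LYP-D3(BJ)/def2-SVP gives a barrier, counted from the reactant at its lowest located minimum, that is 6.1 kcal/mol higher, in electronic energy in the gas phase. Pairing that second functional with the different basis set, with B3LYP-D3(BJ)/def2-SVP as the reference, ωB97X-D/6-311+G(d,p)//B3LYP-D3(BJ)/def2-SVP gives a barrier, counted from the reactant at its lowest located minimum, that is 3.8 kcal/mol higher, in electronic energy in the gas phase. For the further pairing, with B3LYP-D3(BJ)/def2-SVP as the reference, M06-2X/def2-TZVP//B3LYP-D3(BJ)/def2-SVP gives a barrier, counted from the reactant at its lowest located minimum, that is 4.8 kcal/mol higher, in electronic energy in the gas phase.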